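Here is the first reaction as drawn: `Clc1ccc([N:9]=[N+:2]=[N-:3])cc1.C[CH:7]=[CH2:6]>>C[C@@H:7]1[N:3]=[N:2][N:9](c2ccc(Cl)cc2)[CH2:6]1`. The azide `[N-:3]=[N+:2]=[N:9]c1ccc(Cl)cc1` has a chlorophenyl ring on N9, and N3 is its bare terminal nitrogen. The alkene `[CH2:6]=[CH:7]C` has a methyl group on C7, and C6 is a plain methylene end. N9-C6 forms and N3-C7 forms. The product is a ring of five atoms.

The second reaction keeps the same azide and swaps the alkene for `C=C[N+](=O)[O-]`: `Clc1ccc([N:9]=[N+:2]=[N-:3])cc1.O=[N+]([O-])[CH:7]=[CH2:6]>>O=[N+]([O-])[C@@H:7]1[N:3]=[N:2][N:9](c2ccc(Cl)cc2)[CH2:6]1`. The nitro group stands where the methyl group stood, directly on C7, a carbon that takes one of the new bonds.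

The forecaster mistook N3 for the nucleophilic end of the azide, which is the substituted nitrogen N9, and C7 for the electrophilic end of the nitro alkene, which is the far carbon C6. The forecaster argued that the nitro group would pull down the alkene's empty orbital strongly and narrow its gap to the azide's filled orbital. The methyl group was thought to do the opposite in a mild way and to leave a sluggish partner. Conjugation of the nitro group with the alkene should take back a portion of that gain in the reactant. The forecaster concluded that the nitro member would have the lower barrier by a clear gap.

Here the level is ωB97M-V/def2-TZVP//B3LYP-D3(BJ)/def2-SVP in the gas phase, energies are told in electronic energy and a barrier is measured from the separated molecules, save where something else is named. Taking the direction of the effect: the blind forecast that the nitro member would have the lower barrier holds: the barrier in electronic energy above the separated molecules at ωB97M-V/def2-TZVP//B3LYP-D3(BJ)/def2-SVP in the gas phase for the methyl member, 20.0 kcal/mol, is higher than that for the nitro member, 15.3 kcal/mol. The blind forecast of 5.0 kcal/mol for the gap by which the nitro member would lie below the other, both barriers taken in electronic energy above the separated molecules at ωB97M-V/def2-TZVP//B3LYP-D3(BJ)/def2-SVP in the gas phase, came out 0.3 kcal/mol too large, which counts as a hit. For the one change on C7, the barrier in electronic energy above the separated molecules at ωB97M-V/def2-TZVP//B3LYP-D3(BJ)/def2-SVP in the gas phase of the nitro member lies 4.7 kcal/mol below that of the methyl member.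

Now to the transition state of each member. Charges are IAO charges and bond orders are Wiberg bond orders in the IAO basis, at B3LYP-D3(BJ)/def2-SVP. The atom to ask about is C7, the carbon that bears the changed group, along with the two atoms of the other new bond. The two members are about the same in the mean share of their change in bond order that the two forming bonds have made, the charge on N9, the charge on C6 and the charge on C7, all at the transition state. At N3, the azide end that bonds to C7, the charge on N3 at the transition state of the nitro member, -0.12 e, is more positive than that at the transition state of the methyl member, -0.16 e.

Where on the path do these structures sit? The transition state is early in both members. How evenly do N9-C6 and N3-C7 form? The synchronicity at the transition state of the methyl member, 0.93, is larger than that at the transition state of the nitro member, 0.87.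

Both steps end in the drawn ring products, and the reaction energy in electronic energy between the separate, relaxed molecules of the two sides at ωB97M-V/def2-TZVP//B3LYP-D3(BJ)/def2-SVP in the gas phase for the methyl member, -31.7 kcal/mol, is lower than that for the nitro member, -29.0 kcal/mol. Then the barriers once more, from the method that optimised the geometries: the barrier in electronic energy above the separated molecules at B3LYP-D3(BJ)/def2-SVP in the gas phase for the nitro member, 10.5 kcal/mol, is lower than that for the methyl member, 13.8 kcal/mol.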